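Which bonds have to be made and which broken in `COC(=O)[C:4]#[N+:6][O-:3].O=[N+]([O-])c1ccc([N:2]=[C:8]=O)cc1>>COC(=O)[c:4]1[n:6][o:3][c:8](=O)[n:2]1-c1ccc([N+](=O)[O-])cc1`? Read the left side with me. C4 carries the ester group and is joined to N6, and N6 carries O3. In the other molecule, N2 carries the nitro-substituted benzene ring and is double-bonded to C8, and C8 has an oxygen of its own. What has to be made? Two new bonds, C4-N2 and O3-C8. What has to be broken? As drawn, no bond breaks outright: C4-N6, N6-O3 and N2-C8 all stay, as bonds of the new ring. Count the atoms of that ring on the right side and you get five: C4, N6, O3, C8 and N2.

As drawn, from left to right, this step is a 1,3-dipolar cycloaddition of a nitrile oxide to an isocyanate.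

The saddle point and the minima on both sides were optimised at B3LYP-D3(BJ)/def2-SVP, and at the saddle point the reacting atoms form a ring of five atoms. Every other level you meet here is a single point on those same structures. Now you need an energy. Here is the convention: unless something else is named, barriers are counted from the separated molecules and given in electronic energy, in the gas phase, at B3LYP-D3(BJ)/def2-SVP.

What happens to the barrier when you keep the structures and change the level? In which direction does it shift, and by how much? Take the single points in turn.

With B3LYP-D3(BJ)/def2-SVP as the reference, B3LYP/6-31G(d)//B3LYP-D3(BJ)/def2-SVP gives a barrier, counted from the separated molecules, that is 5.7 kcal/mol higher, in electronic energy in the gas phase.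

The second single point keeps that basis set and uses another functional.

With B3LYP-D3(BJ)/def2-SVP as the reference, M06-2X/6-31G(d)//B3LYP-D3(BJ)/def2-SVP gives a barrier, counted from the separated molecules, that is 3.3 kcal/mol higher, in electronic energy in the gas phase.

And how high is the barrier itself? Level after level on the same structures (the saddle point and the minima on both sides, from B3LYP-D3(BJ)/def2-SVP), the barrier in electronic energy above the separated molecules in the gas phase reads 19.4 kcal/mol at B3LYP-D3(BJ)/def2-SVP, 25.1 kcal/mol at B3LYP/6-31G(d) and 22.7 kcal/mol at M06-2X/6-31G(d).

Now turn to the two ends of the step, the separate molecules on the left and the product on the right. Your reference level gives a -46.0 kcal/mol reaction energy between the separate, relaxed molecules of the two sides, in electronic energy at B3LYP-D3(BJ)/def2-SVP in the gas phase. The first single point gives a -41.9 kcal/mol reaction energy between the separate, relaxed molecules of the two sides, in electronic energy at B3LYP/6-31G(d)//B3LYP-D3(BJ)/def2-SVP in the gas phase. The second gives a -57.0 kcal/mol reaction energy between the separate, relaxed molecules of the two sides, in electronic energy at M06-2X/6-31G(d)//B3LYP-D3(BJ)/def2-SVP in the gas phase.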